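Let us start with what the drawings give us. The ring `c1ccc(-[c:2]2[n:1][n:3][cH:11][n:9][n:8]2)nc1` is a tetrazine with a pyridyl ring on C2 and a hydrogen on C11. Across from it we write two alkynes, `[CH:4]#[C:5]C` and `[CH:4]#[C:5]OC`. Each has a hydrogen on C4. The methyl member carries a methyl group on C5, and the methoxy member has a methoxy group there, joined through its oxygen. That group is the one change, and it stands on an atom that gains a bond. For the methyl member the reaction as drawn is `c1ccc(-[c:2]2[n:1][n:3][cH:11][n:9][n:8]2)nc1.C[C:5]#[CH:4]>>C[C:5]1=[CH:4][C@H:11]2[N:3]=[N:1][C@:2]1(c1ccccn1)[N:8]=[N:9]2`. Two bonds form, C2-C5 and C11-C4, and the alkyne bridges the ring across C2 and C11.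

From these structures the forecaster reasoned that the alkyne's donation into the low empty orbital of the tetrazine would set the rate. It reasoned that a methoxy group should push oxygen lone-pair density onto C4 and lift the filled orbital of the alkyne considerably. The forecaster thought that a methyl group would lift that orbital far less. The forecaster expected the methoxy alkyne to have the lower barrier, and it guessed a gap of definite size.

Unless something else is named, barriers are counted from the separated molecules and given in electronic energy, in the gas phase, at ωB97M-V/def2-TZVP//B3LYP-D3(BJ)/def2-SVP. On the order of the pair, the blind forecast that the methoxy member would have the lower barrier holds: the barrier in electronic energy above the separated molecules at ωB97M-V/def2-TZVP//B3LYP-D3(BJ)/def2-SVP in the gas phase for the methyl member, 16.3 kcal/mol, is higher than that for the methoxy member, 14.5 kcal/mol. The blind forecast of 4.0 kcal/mol for the gap by which the methoxy member would lie below the other, both barriers taken in electronic energy above the separated molecules at ωB97M-V/def2-TZVP//B3LYP-D3(BJ)/def2-SVP in the gas phase, came out 2.2 kcal/mol too large. From the methyl member to the methoxy member, the barrier in electronic energy above the separated molecules at ωB97M-V/def2-TZVP//B3LYP-D3(BJ)/def2-SVP in the gas phase of the methoxy member lies 1.8 kcal/mol below that of the methyl member.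

Now each transition state, taken bond by bond. The methoxy group stands on C5. The next bond to ask about is C2-C5. C2-C5 at the transition state of the methyl member, 2.43 Å, is shorter than that bond at the transition state of the methoxy member, 2.63 Å. Then we walk to the other end of the alkyne, to C4 and C11. C11-C4 at the transition state of the methoxy member, 1.94 Å, is shorter than that bond at the transition state of the methyl member, 2.01 Å.

We now want bond orders, and the bond orders are of Wiberg's kind, in the IAO basis, at B3LYP-D3(BJ)/def2-SVP. Between the two forming bonds in each member, at the transition state of the methyl member, C11-C4 is further along than C2-C5, and at the transition state of the methoxy member, C11-C4 is further along than C2-C5. How evenly do the two bonds change across the pair? The synchronicity at the transition state of the methoxy member, 0.48, is smaller than that at the transition state of the methyl member, 0.72. And their mean progress? The mean share of their change in bond order that the two forming bonds have made at the transition state of the methyl member, 31%, and that at the transition state of the methoxy member, 29%, are about the same. Where do these saddle points sit along the path? The transition state is early in both members.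

Let us write the end points, `C[C:5]1=[CH:4][C@H:11]2[N:3]=[N:1][C@:2]1(c1ccccn1)[N:8]=[N:9]2` and `CO[C:5]1=[CH:4][C@H:11]2[N:3]=[N:1][C@:2]1(c1ccccn1)[N:8]=[N:9]2`, with C5 and C4 bridging C2 and C11. Between these and the starting molecules, the reaction energy in electronic energy between the separate, relaxed molecules of the two sides at ωB97M-V/def2-TZVP//B3LYP-D3(BJ)/def2-SVP in the gas phase for the methoxy member, -48.2 kcal/mol, is lower than that for the methyl member, -40.0 kcal/mol.

Does the barrier go along with the C2-C5 distance at the transition state?

In this pair the lower barrier in electronic energy above the separated molecules at ωB97M-V/def2-TZVP//B3LYP-D3(BJ)/def2-SVP in the gas phase goes with the longer C2-C5 distance at the transition state.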